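Reading `C[n:7]1[n:4][c:5](-c2ccc(C#N)cc2)[o:8][c:1]1=O>>C[N-:7][N+:4]#[C:5]c1ccc(C#N)cc1.O=[C:1]=[O:8]` from the left, a methyl group sits on N7, a benzene ring with a cyano group para to the point of attachment sits on C5, and C1 bears a carbonyl oxygen outside the ring. The step drawn here, read from left to right, is a loss of carbon dioxide from a 1,3,4-oxadiazol-2(3H)-one to a nitrile imine.

The starting molecule is built on a five-membered ring of C1, O8, C5, N4 and N7, in that order, with N7 joined back to C1. C1 has three partners, all of them heteroatoms: O8, N7 and the carbonyl oxygen. C5 has O8 and N4 as ring neighbours and the aryl ring as its third partner. N4 carries no substituent.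

Two ring bonds break: C5-O8 and N7-C1. The ring comes apart at these two places, and one neutral molecule on the left gives two neutral molecules on the right. No two atoms that are apart on the left are bonded on the right.

One product is carbon dioxide, `O=[C:1]=[O:8]`, in which C1 has only its two oxygens as partners. C1-O8 rises to a double bond. The other product, `C[N-:7][N+:4]#[C:5]c1ccc(C#N)cc1`, is an open chain running from the aryl ring through C5, N4 and N7 to the methyl group. C5-N4 is drawn there as a triple bond. N4 carries a formal positive charge and N7 a formal negative charge. N7 has two partners on this side, N4 and the methyl carbon, and C5 has two, N4 and the aryl carbon.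

The geometries come from B3LYP-D3(BJ)/def2-SVP and stay the same at both levels; reaction energies are differences between the separate, relaxed molecules of the two sides; all energies are electronic energies in the gas phase. This step's reaction energy is 49.4 kcal/mol at B3LYP-D3(BJ)/def2-SVP and 41.9 kcal/mol at B3LYP-D3(BJ)/def2-TZVP: the reaction energy shifts by -7.5 kcal/mol. Within the class, over 111 counted steps, the shift has a median of -7.5 kcal/mol, eight of ten from -7.9 kcal/mol to -6.9 kcal/mol; among those counted, this step lies inside that span. As to a further step of the class, take 7.5 kcal/mol off the value at B3LYP-D3(BJ)/def2-SVP, and the result estimates its reaction energy at B3LYP-D3(BJ)/def2-TZVP; the margin is 0.6 kcal/mol (how far the span above reaches from its median); such a margin covers the move from one level to the other and says nothing of the error left at the second. Worked on this step, 49.4 kcal/mol less 7.5 kcal/mol makes 41.9 kcal/mol: the value at B3LYP-D3(BJ)/def2-TZVP, to the tenth. B3LYP-D3(BJ)/def2-TZVP puts this step's reaction energy too low: on the same geometries ωB97M-V/def2-TZVP gives +54.5 kcal/mol.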